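On the alkene side of `[cH:11]1[cH:3][n:5][n:9][cH:2][n:6]1.C[CH:8]=[CH2:7]>>C[C@@H:8]1[C@@H:2]2[N:9]=[N:5][C@@H:3]([CH:11]=[N:6]2)[CH2:7]1`, a methyl group sits on C8, and C7 is a methylene end. On the azine side, C2 and C3 each carry one hydrogen, C2 between N9 and N6, C3 between N5 and C11.

As drawn, from left to right, this step is a Diels-Alder reaction of an azine with an alkene.

What are the two starting molecules? The azine is a six-membered ring of three nitrogens, N5, N6 and N9, and three carbons, C2, C3 and C11. The alkene is a three-carbon chain with its double bond between C7 and C8.

Which bonds are new? C3-C7 forms and C2-C8 forms. No bond breaks as drawn.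

Which bonds change their order? C7-C8 drops to a single bond. C3-N5, N9-C2, C11-C3 and C2-N6 each drop to a single bond. N5-N9 and C11-N6 each rise to a double bond.

What is the product? It is a bicycle with bridgeheads C2 and C3, joined by three two-atom bridges: N9 and N5, N6 and C11, C8 and C7.

One set of geometries, optimised at B3LYP-D3(BJ)/def2-SVP, serves both levels; the comparison is of electronic energies in the gas phase; reaction energies are differences between the separate, relaxed molecules of the two sides.

At M06-2X/def2-TZVP this step's reaction energy is -17.3 kcal/mol; at ωB97M-V/def2-TZVP it is -19.5 kcal/mol: the reaction energy shifts by -2.2 kcal/mol.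

Within the class, over 586 counted steps, the same change of level shifts the reaction energy by -3.1 kcal/mol in the median, by -3.7 kcal/mol to -2.6 kcal/mol in eight of ten; among those counted, this step lies over that span.

Given a further step of the class, its reaction energy at M06-2X/def2-TZVP less 3.1 kcal/mol stands for the one at ωB97M-V/def2-TZVP, usually to within 0.6 kcal/mol, as far as that span reaches from the median; it is the shift's spread that the margin measures: how near either level comes to the true value is another matter.

For this step the rule yields -17.3 kcal/mol less 3.1 kcal/mol, that is -20.4 kcal/mol; the value computed at ωB97M-V/def2-TZVP is -19.5 kcal/mol; the difference, 0.9 kcal/mol, is outside the margin.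

How often such an estimate holds was counted on some computed cases of the class; for further cases it may hold less often.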